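`[NH+:4](=[CH2:8])[CH2-:1].[O+]#[C:3][NH-:6]`

Notes to self on the five-membered ring of reacting atoms at the saddle point: H4, N4, C8, C3 and N6. The whole step is `[NH+:4](=[CH2:8])[CH2-:1].[O+]#[C:3][NH-:6]>>O=[C:3]([NH2:6])[CH2:8][N:4]=[CH2:1]`.

Reading the structures. In `[NH+:4](=[CH2:8])[CH2-:1]`, N4 carries H4, a double bond to the methylene carbon C8 and a single bond to the anionic methylene carbon C1. In `[O+]#[C:3][NH-:6]`, C3 sits between the oxygen and N6, and N6 bears the negative formal charge. In the product `O=[C:3]([NH2:6])[CH2:8][N:4]=[CH2:1]`, C3 is a carbonyl carbon bonded to C8, and the former H4 is on N6, which is now an amide nitrogen.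

So the bookkeeping goes like this. N6-H4 forms. C3-C8 forms. N4-H4 breaks. C1-N4 rises to a double bond. C8-N4 drops to a single bond. The bond from C3 to the oxygen, drawn as a triple bond, drops to a double bond. Two molecules become one, with a hydrogen handed over and a carbon-carbon link made in the same step.

The geometries, meaning the saddle point and the minima on both sides, were found at B3LYP-D3(BJ)/def2-SVP in the gas phase. Every other level is a single point on those geometries.

Questions to keep open. How high is the barrier at the geometry's own level? What does each of the other levels give for it? Which way, and by how much, does each one move the number?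

Convention for what comes next: energies are given in electronic energy at B3LYP-D3(BJ)/def2-SVP in the gas phase, unless something else is named, and a barrier is counted from the separated molecules.

Barriers to start with. At the geometry's own level the calculation gives a barrier of 1.1 kcal/mol in electronic energy above the separated molecules at B3LYP-D3(BJ)/def2-SVP in the gas phase. Taking the levels in turn, the calculation gives a barrier of 4.8 kcal/mol in electronic energy above the separated molecules at B3LYP/def2-SVP//B3LYP-D3(BJ)/def2-SVP in the gas phase. Next it gives a barrier of 4.3 kcal/mol in electronic energy above the separated molecules at M06-2X/def2-TZVP//B3LYP-D3(BJ)/def2-SVP in the gas phase. The remaining level gives a barrier of 4.4 kcal/mol in electronic energy above the separated molecules at ωB97M-V/def2-TZVP//B3LYP-D3(BJ)/def2-SVP in the gas phase.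

Now the shifts against the geometry's own level, same order. In electronic energy in the gas phase, the change from B3LYP-D3(BJ)/def2-SVP to B3LYP/def2-SVP//B3LYP-D3(BJ)/def2-SVP raises the barrier, counted from the separated molecules, by 3.7 kcal/mol. In electronic energy in the gas phase, the change from B3LYP-D3(BJ)/def2-SVP to M06-2X/def2-TZVP//B3LYP-D3(BJ)/def2-SVP raises the barrier, counted from the separated molecules, by 3.2 kcal/mol. In electronic energy in the gas phase, the change from B3LYP-D3(BJ)/def2-SVP to ωB97M-V/def2-TZVP//B3LYP-D3(BJ)/def2-SVP raises the barrier, counted from the separated molecules, by 3.3 kcal/mol.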